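A: On seeing `c1(-c2c3c(n(n2)Cc2ccccc2)cccc3)ccc(o1)[C@@H](O)[C:5]#[CH:2].COc1ccc(cc1)[N:9]=[N+:4]=[N-:7]>>COc1ccc(-[n:9]2[n:4][n:7][cH:2][c:5]2[C@H](O)c2oc(cc2)-c2c3c(n(n2)Cc2ccccc2)cccc3)cc1`, the forecaster thought that both new bonds should form in one step, though unequally.

B: The reaction is a cycloaddition of an azide to a terminal alkyne that gives the 1,5-triazole.

A: The new bonds are C2-N7 and C5-N9.

B: What did the forecaster make of the cost?

A: It reasoned that the azide must bend strongly at its central nitrogen. It also reasoned that the alkyne must bend away from linearity. The forecaster judged that this distortion would supply the greater part of the barrier.

B: And the two ends of the alkyne?

A: The forecaster reasoned that the substituted carbon C5 must approach the aryl-bearing nitrogen N9. It thought the two substituents would sit next to each other. That contact should cost a little energy and should make C5-N9 the less advanced bond.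

B: Which leaves the terminal carbon.

A: The forecaster expected the terminal carbon C2 to move closer to the exposed nitrogen N7. It guessed that C2-N7 would be the more advanced bond, and that C5-N9 would be the longer of the two.

B: How did it treat the size of the substrate?

A: The forecaster pictured the rings of the substrate lying against the anisyl ring and a contact through the hydroxyl group. It reasoned that this association would stabilise the reactants, and that the compact transition state would lose part of it. It expected the barrier to stand slightly above that of small model partners. It thought that some contacts would remain at the transition state, which should temper that rise.

B: So what does the calculation say?

A: Both energies and geometries were obtained with OrbMol v2, which is a neural network potential. The potential stands in for ωB97M-V with def2-TZVPD. A small network taught on similar steps at the potential's target DFT level corrected both geometries and energies. Energies are gas-phase electronic energy, measured from the complex of the two partners.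

B: What is the barrier?

A: The computation finds a 24.4 kcal/mol barrier. The blind guess of 23.0 kcal/mol for the barrier ended up 1.4 kcal/mol too low. The start is one located arrangement of the partners, in one conformer, which need not be the lowest.

B: And the energy between the two sides?

A: This step carries a -65.8 kcal/mol reaction energy, from start to end of the path. For the bonds, GFN2-xTB provided charges and Wiberg bond orders.

B: How far have the bonds come at the saddle point?

A: The new bonds appear as C2-N7 with a bond order of 0.31 in the transition state and C5-N9 with a bond order of 0.23. The alkyne carbons carry C2-C5 with a bond order of 2.57. The azide nitrogens show N9-N4 with a bond order of 1.45 and N4-N7 with a bond order of 2.05.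

B: Where does the charge go?

A: The substrate has given up electron density at the saddle point, and the anisyl azide has taken up electron density at the transition state.

B: What do the new bonds measure in the product?

A: The triazole ring has C2-N7 at 1.36 Å at the product end and C5-N9 measuring 1.36 Å in the path's last minimum.

B: And at the saddle point?

A: The optimised structure shows a C2-N7 separation of 2.05 Å in the transition state. The forecast of 2.08 Å for C2-N7 came out 0.03 Å too long.

B: And the other new bond?

A: Here the geometry shows C5-N9 of length 2.21 Å at the saddle point. The guess of 2.27 Å for C5-N9 was 0.06 Å too long.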